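In `C[C:6](=[CH2:5])[C:1](F)=[CH2:7].CN(C)C(=O)C[CH:4]=[O:8]>>CN(C)C(=O)C[C@@H:4]1[CH2:7][C:1](F)=[C:6](C)[CH2:5][O:8]1` two bonds have to be made: C7-C4 joins one methylene end of the diene to the aldehyde carbon, and C5-O8 joins the other methylene end to the aldehyde oxygen. No atom leaves either molecule. The drawn double bonds move instead. C4-O8 drops to a single bond. C7-C1 drops to a single bond, and so does C6-C5. C1-C6 rises to a double bond.

Which atoms end up where? C1 keeps the fluorine, C6 keeps the methyl group, and C4 keeps its hydrogen and the side chain that ends in the dimethylamide group. The atoms C4, C7, C1, C6, C5 and O8 make up a ring of six atoms in the product, with the ring double bond between C1 and C6.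

The step drawn here, read from left to right, is a hetero-Diels-Alder reaction of a diene with a heterodienophile.

The transition state is exo, and its reacting atoms form a ring of six atoms.

How high is the pass between the separated molecules and that ring? Here the level is ωB97M-V/def2-TZVP//B3LYP-D3(BJ)/def2-SVP in the gas phase, energies are told in electronic energy and a barrier is measured from the separated molecules, save where something else is named. The calculation finds a 22.0 kcal/mol barrier at ωB97M-V/def2-TZVP//B3LYP-D3(BJ)/def2-SVP in the gas phase, in electronic energy, above the separated molecules for this step.

Does that number stay the same when the structures stay fixed and only the method changes? Keeping the structures of the saddle point and of the minima on both sides as B3LYP-D3(BJ)/def2-SVP gave them, the barrier in electronic energy above the separated molecules in the gas phase is 15.3 kcal/mol at B3LYP-D3(BJ)/def2-SVP, 23.1 kcal/mol at B3LYP/6-31G(d), 14.8 kcal/mol at B3LYP-D3(BJ)/6-31G(d), 13.3 kcal/mol at PBE0-D3(BJ)/def2-SVP and 22.0 kcal/mol at ωB97M-V/def2-TZVP.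

Each of these values can also be read against the level that built the structures. In one comparison, going from B3LYP-D3(BJ)/def2-SVP to B3LYP/6-31G(d)//B3LYP-D3(BJ)/def2-SVP, in electronic energy in the gas phase, raises the barrier, counted from the separated molecules, by 7.8 kcal/mol. In a second, going from B3LYP-D3(BJ)/def2-SVP to B3LYP-D3(BJ)/6-31G(d)//B3LYP-D3(BJ)/def2-SVP, in electronic energy in the gas phase, moves the barrier, counted from the separated molecules, by 0.5 kcal/mol: the two values count as about the same. In a third, going from B3LYP-D3(BJ)/def2-SVP to PBE0-D3(BJ)/def2-SVP//B3LYP-D3(BJ)/def2-SVP, in electronic energy in the gas phase, lowers the barrier, counted from the separated molecules, by 2.0 kcal/mol.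

What happens to the barrier once a continuum surrounds the molecules? Two continuum models and two media give four shifts. To begin with, going from the gas phase to a conductor-like polarizable continuum model of acetonitrile at B3LYP-D3(BJ)/def2-SVP, in electronic energy, raises the barrier, counted from the separated molecules, by 2.2 kcal/mol, and going from the gas phase to the SMD (solvation model based on density) continuum model of acetonitrile at B3LYP-D3(BJ)/def2-SVP, in electronic energy, raises the barrier, counted from the separated molecules, by 2.0 kcal/mol. Next, going from the gas phase to a conductor-like polarizable continuum model of toluene at B3LYP-D3(BJ)/def2-SVP, in electronic energy, raises the barrier, counted from the separated molecules, by 1.2 kcal/mol, and going from the gas phase to the SMD (solvation model based on density) continuum model of toluene at B3LYP-D3(BJ)/def2-SVP, in electronic energy, raises the barrier, counted from the separated molecules, by 1.3 kcal/mol.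

Where does the step lead, once the ring has closed?

The step carries a -18.3 kcal/mol reaction energy at B3LYP-D3(BJ)/def2-SVP in the gas phase, in electronic energy, between the minima at the two ends of the path.

The path carries a -19.6 kcal/mol reaction energy at ωB97M-V/def2-TZVP//B3LYP-D3(BJ)/def2-SVP in the gas phase, in electronic energy, between the minima at the two ends of the path.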